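`O=C(c1cc[c:9]([N:6]=[N+:4]=[N-:1])[n:7]c1)C(F)(F)F`

A: The bonds at stake are N7-N1, C9-N6 and N4-N1, labelled in `O=C(c1cc[c:9]([N:6]=[N+:4]=[N-:1])[n:7]c1)C(F)(F)F>>O=C(c1cc[c:9]2[n:6][n:4][n:1][n:7]2c1)C(F)(F)F`. N7 is the ring nitrogen bonded to C9. C9 carries the azide chain, with N6, N4 and N1 in a row, a formal plus on N4 and a formal minus on N1. N7-N1 forms. No drawn bond breaks: C9-N6 and N4-N1 stay in place and change order. The product carries a new five-membered ring, four nitrogens and one carbon, fused to the six-membered ring, and its drawing has no formal charges. The trifluoroacetyl group is bonded to the ring carbon across from C9, and none of its bonds changes.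

The step drawn here, read from left to right, is an azide-tetrazole ring closure.

B: Then two questions. How high is the saddle point between these structures? And when someone quotes one barrier for this closure, which kind of energy is behind the number?

A: Take the bare electronic energy to begin with. What follows is electronic energy at ωB97M-V/def2-TZVP on geometries from B3LYP-D3(BJ)/def2-SVP in the gas phase wherever nothing else is named, with each barrier counted from the reactant at its lowest located minimum. For the closure of N7-N1, the calculation has a barrier of 20.6 kcal/mol in electronic energy above the reactant at its lowest located minimum at ωB97M-V/def2-TZVP//B3LYP-D3(BJ)/def2-SVP in the gas phase.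

B: What is the next kind of energy along the way?

A: Zero-point energy, the vibrational energy that a molecule keeps even at absolute zero. With that term included, the step shows a barrier of 20.0 kcal/mol in electronic energy with zero-point energy above the reactant at its lowest located minimum at ωB97M-V/def2-TZVP//B3LYP-D3(BJ)/def2-SVP in the gas phase. Going from electronic energy to electronic energy with zero-point energy at B3LYP-D3(BJ)/def2-SVP in the gas phase moves the barrier, counted from the reactant at its lowest located minimum, by 0.6 kcal/mol, which counts as about the same.

B: And enthalpy?

A: Going from electronic energy to enthalpy at B3LYP-D3(BJ)/def2-SVP in the gas phase lowers the barrier, counted from the reactant at its lowest located minimum, by 1.2 kcal/mol. The climb then stands at a barrier of 19.4 kcal/mol in enthalpy above the reactant at its lowest located minimum at ωB97M-V/def2-TZVP//B3LYP-D3(BJ)/def2-SVP in the gas phase.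

B: Now the free energy, in its plain harmonic form.

A: Here the step has a barrier of 20.9 kcal/mol in free energy (harmonic, 1 atm) above the reactant at its lowest located minimum at ωB97M-V/def2-TZVP//B3LYP-D3(BJ)/def2-SVP in the gas phase. Going from electronic energy to free energy (harmonic, 1 atm) at B3LYP-D3(BJ)/def2-SVP in the gas phase moves the barrier, counted from the reactant at its lowest located minimum, by 0.3 kcal/mol, which counts as about the same.

B: What happens once the low modes get the Grimme treatment?

A: That version of the step has a barrier of 20.7 kcal/mol in free energy (low modes after Grimme, 1 atm) above the reactant at its lowest located minimum at ωB97M-V/def2-TZVP//B3LYP-D3(BJ)/def2-SVP in the gas phase.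

B: The standard state is the remaining choice. What does the molar one give for each treatment?

A: The harmonic version has a barrier of 20.9 kcal/mol in free energy (harmonic, 1 M) above the reactant at its lowest located minimum at ωB97M-V/def2-TZVP//B3LYP-D3(BJ)/def2-SVP in the gas phase. The Grimme version has a barrier of 20.7 kcal/mol in free energy (low modes after Grimme, 1 M) above the reactant at its lowest located minimum at ωB97M-V/def2-TZVP//B3LYP-D3(BJ)/def2-SVP in the gas phase.

B: Where does the step lead, once the new ring stands?

A: The geometry level shows a reaction energy in electronic energy between the minima at the two ends of the path at B3LYP-D3(BJ)/def2-SVP in the gas phase that comes to 4.1 kcal/mol. The closure has a reaction energy in electronic energy between the minima at the two ends of the path at ωB97M-V/def2-TZVP//B3LYP-D3(BJ)/def2-SVP in the gas phase that comes to -1.7 kcal/mol.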